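The task is to follow the step drawn below along its path, starting at the reactant end, and to state the height of its barrier, the place of its transition state and its reaction energy.

At the reactant end stands `COC(=O)OC[C@:1]1([F:3])[N:6]=[N:8]1`. C1 is the one ring carbon: it carries F3 and a methylene carbon, and it closes a three-membered ring with N6 and N8. N6 and N8 are joined by a double bond inside the ring. The methylene carbon is linked through an oxygen atom to a methyl carbonate group, and no bond of that chain is drawn to change.

The step as drawn is `COC(=O)OC[C@:1]1([F:3])[N:6]=[N:8]1>>COC(=O)OC[C:1][F:3].[N:6]#[N:8]`. The step drawn here, read from left to right, is a loss of dinitrogen from a diazirine to a carbene.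

Reading the two sides against each other, C1-N6 and C1-N8 break, two bonds in all, and both belong to C1. On the right N6 and N8 stand as dinitrogen, `[N:6]#[N:8]`, with N6-N8 drawn as a triple bond. C1 remains in `COC(=O)OC[C:1][F:3]`, bonded to F3 and to the methylene carbon alone, and the ring is gone.

The numbers that answer the task come from the calculation, and two conventions go with them. The setting, unless another is named: electronic energy, B3LYP-D3(BJ)/def2-SVP, the gas phase, with a barrier measured from the minimum at the reactant end of the path. The charges are IAO charges and the bond orders are of Wiberg's kind, in the IAO basis.

How high is the barrier? The computed path has a barrier that comes to 33.6 kcal/mol in electronic energy above the minimum at the reactant end of the path at B3LYP-D3(BJ)/def2-SVP in the gas phase. Next to it stands a barrier that comes to 33.6 kcal/mol in electronic energy above the minimum at the reactant end of the path at ωB97M-V/def2-TZVP//B3LYP-D3(BJ)/def2-SVP in the gas phase.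

Where does the transition state lie? 34% of the stretch of the path in which the bonds change lies before the transition state. The atoms to look at there are C1, N6 and N8: at 34% of the stretch of the path in which the bonds change, the electronic energy at B3LYP-D3(BJ)/def2-SVP in the gas phase is 33.6 kcal/mol above the minimum at the reactant end of the path, with C1-N6 at 2.00 Å (bond order 0.53), C1-N8 at 1.72 Å (0.66).

Is that transition state early or late? At the transition state the two breaking bonds stand, on average, at 38% of their change in bond order; under 40% counts as early and over 60% as late, so it is early; the per cent of the stretch measures something else, the place on the way. The path has a single stage.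

Then C1 and the pair N6 and N8 are the atoms to watch: at 96% of the stretch of the path in which the bonds change, the electronic energy at B3LYP-D3(BJ)/def2-SVP in the gas phase is 15.0 kcal/mol above the minimum at the reactant end of the path, with C1-N6 at 2.72 Å (bond order 0.05), C1-N8 at 2.48 Å (0.07).

From the point at 96% of that stretch the energy has 6.5 kcal/mol yet to fall to the minimum at the product end of the path. The calculation gives a reaction energy that comes to 8.5 kcal/mol in electronic energy between the minima at the two ends of the path at B3LYP-D3(BJ)/def2-SVP in the gas phase.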